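What happens at the reacting atoms of this step, and how high is its barrier in two kinds of calculation?

Let us read the drawing from left to right: `O=c1o[cH:8][cH:1][cH:3][c:2]1C(F)(F)F.CC(=O)[C:4]#[CH:5]>>CC(=O)[C:4]1=[CH:5][C@H:8]2OC(=O)[C@:2]1(C(F)(F)F)[CH:3]=[CH:1]2`. As drawn, from left to right, this step is a Diels-Alder reaction of a 2-pyrone with an alkyne.

Start with the groups. In the pyrone, C2 carries the trifluoromethyl group and stands directly beside the ring carbonyl carbon. C8, at the opposite reacting end of the ring, carries a hydrogen and is bonded to the ring oxygen. Between these two ends lie C1 and C3, each with one hydrogen. In the alkyne, C4 carries the acetyl group, and C5 is the terminal carbon with its hydrogen.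

Now follow the labels. Two bonds form: C2-C4 and C8-C5. The carbon with the trifluoromethyl group meets the carbon with the acetyl group, and the carbon beside the ring oxygen meets the terminal carbon. Written with alternating bonds, the pyrone ring has double bonds at C2-C3 and C1-C8 and a single bond at C3-C1. C2-C3 drops to a single bond, C1-C8 drops to a single bond, and C3-C1 rises to a double bond. The triple bond C4-C5 becomes a double bond.

The product is bicyclic, with C2 and C8 as its bridgeheads. Three bridges of two atoms join them: C4 and C5, C3 and C1, and the ring oxygen with the carbonyl carbon. C2 now bears the trifluoromethyl group, the carbonyl carbon, C3 and C4, while C8 bears its hydrogen, the ring oxygen, C1 and C5.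

Counted from the separated molecules: electronic energies, gas phase, geometries from B3LYP-D3(BJ)/def2-SVP throughout. The barrier of this step: 24.7 kcal/mol at B3LYP/def2-SVP; 14.9 kcal/mol at B3LYP-D3(BJ)/def2-SVP; the move, -9.8 kcal/mol. Its class, 163 steps computed alike, has a median of -9.9 kcal/mol for that change, with eight of ten from -11.0 kcal/mol to -8.7 kcal/mol: this step lies inside that span. The barrier at B3LYP/def2-SVP with the class's median added came within 1.2 kcal/mol of the barrier at B3LYP-D3(BJ)/def2-SVP in eight of ten or more of these steps: allow for as much on a next step of the class. On this step itself 24.7 kcal/mol with the median added gives 14.8 kcal/mol, 0.1 kcal/mol from the 14.9 kcal/mol at B3LYP-D3(BJ)/def2-SVP: within that allowance; with nothing added the two barriers lie 9.8 kcal/mol apart; this step is itself among the 163 steps counted.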